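The bonds that have to be made and broken are named by the atom labels of the reaction `C[CH2:2][CH:3](N)[N:4]=[CH2:6]>>N[CH:3]=[N+:4]=[CH-:6].C[CH3:2]`. The steps of one class all share one pattern of changing bonds between the same elements; in this step a carbon-hydrogen bond forms, a carbon-carbon bond breaks, a carbon-hydrogen bond breaks and a carbon-nitrogen single bond becomes a double bond; the members are steps that start from one molecule, taken from two public data sets and computed anew. Membership goes by the changing bonds and by which of them share an atom, not by what else the molecule bears; the largest member has 9 non-hydrogen atoms. C2-H6 forms, C6-H6 and C3-C2 break, and C3-N4 rises to a double bond. The reactant `[CH2:6]=[N:4][CH:3](N)[CH2:2]C` is an open-chain imine without formal charges. Its terminal carbon C6 is a methylene end, bearing H6 and a second hydrogen, and is double-bonded to N4. N4 is singly bonded to C3, a saturated carbon that bears a hydrogen, an amino group and an ethyl group. That ethyl group is attached through its methylene carbon C2, which bears two hydrogens and a methyl group. Read along the drawn bonds, C2, C3, N4, C6 and H6 form an unbranched path of five atoms, and the new bond C2-H6 joins its two ends. Two molecules result. One is ethane, `C[CH3:2]`, in which C2 bears the former H6 as its third hydrogen beside the methyl group. The other is `[CH-:6]=[N+:4]=[CH:3]N`, in which C3 bears the amino group, a hydrogen and a double bond to N4, and N4 carries a second double bond, to C6. N4 is formally positive and C6, with one hydrogen, formally negative, and these two charges leave the molecule neutral overall. The two barriers are taken from the minimum at the reactant end of the path; one level serves throughout, B3LYP-D3(BJ)/def2-SVP, for geometries and harmonic frequencies too; free energies are for an ideal gas at 1 atm, 298.15 K; in this class one molecule passes through the saddle point. The Gibbs free energy of activation is the electronic barrier plus the changes in zero-point energy and thermal enthalpy, plus the entropy term, which is minus the temperature times the change in entropy. This step's barrier is 68.1 kcal/mol in electronic energy and 62.2 kcal/mol in free energy: a correction of -5.9 kcal/mol. One molecule keeps its translation and nearly all its rotation: the entropy term alone comes to -0.8 kcal/mol. Among 38 steps of this class the correction runs from -7.3 kcal/mol to -3.7 kcal/mol in four cases of five, with -5.9 kcal/mol as its median; the step told here lies inside that range. The rule to carry over: electronic barrier less 5.9 kcal/mol gives the barrier in free energy, within 2.2 kcal/mol for at least four in five counted steps. 68.1 kcal/mol less 5.9 kcal/mol leaves 62.2 kcal/mol; computed: 62.2 kcal/mol; the gap, 0.0 kcal/mol, lies inside the margin. With the geometries unchanged, a better level, ωB97M-V/def2-TZVP, gives this step an electronic barrier of 76.8 kcal/mol.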